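The first partner, `C1CC1[C:9]#[N+:7][O-:8]`, is a chain of three reacting atoms. C9 carries a cyclopropyl ring and is drawn with a triple bond to N7, which bears a formal positive charge. O8 stands at the end of the chain with a formal negative charge. The second partner, `CC[C:2](C)=[CH2:3]`, is an alkene. C2 carries a methyl group and an ethyl group, while C3 is a plain methylene end with two hydrogens.

The product is `CC[C@:2]1(C)[O:8][N:7]=[C:9](C2CC2)[CH2:3]1`. In it C3 is bonded to C9 and C2 is bonded to O8, so a ring of five atoms has closed, made of C2, C3, C9, N7 and O8. C9-C3 forms and O8-C2 forms. C9-N7 drops to a double bond and C3-C2 drops to a single bond. C2 ends up with four different neighbours: the methyl group, the ethyl group, C3 and O8. The cyclopropyl ring stays on C9 as it was.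

Several things are open. How high is the barrier? Where on the path does the transition state lie? How long are the two new bonds near the top of the climb, and how long near the product end? Does the path run through a resting point on the way?

Two conventions come before any number. On the energies, what follows is electronic energy at B3LYP-D3(BJ)/def2-SVP in the gas phase wherever nothing else is named, with each barrier counted from the complex of the two partners. On the bonds, bond orders are Wiberg bond orders in the IAO basis and charges are IAO charges.

The place to look is the pair of gaps, from C9 to C3 and from O8 to C2, at a point on the climb. In the calculation, 25% into the stretch of the path in which the bonds change, the electronic energy at B3LYP-D3(BJ)/def2-SVP in the gas phase stands at 14.4 kcal/mol above the complex of the two partners; C9-C3 is 2.27 Å long (bond order 0.23), O8-C2 is 2.45 Å long (0.15).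

Where does the saddle point itself stand? Along the computed path, the transition state lies at 28% of the stretch of the path in which the bonds change. At that place the reacting atoms form a ring of five atoms, and judged by how far the bond changes have come, the transition state is early.

How high is the top? The path's own level has a barrier of 14.6 kcal/mol in electronic energy above the complex of the two partners at B3LYP-D3(BJ)/def2-SVP in the gas phase. A second energy on the same geometry yields a barrier of 17.2 kcal/mol in electronic energy above the complex of the two partners at ωB97M-V/def2-TZVP//B3LYP-D3(BJ)/def2-SVP in the gas phase.

Is there a stop between the top and the ring? According to the calculation, the path runs in one stage.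

How do the two new bonds progress beyond the top? For the carbon-carbon bond, C9-C3 is half changed at 42% of the stretch of the path in which the bonds change. For the carbon-oxygen bond, O8-C2 is half changed at 55% of that stretch.

What remains is the product end, where the same two distances and the energy of the closed ring are to be read. There, 98% into the stretch of the path in which the bonds change, the electronic energy at B3LYP-D3(BJ)/def2-SVP in the gas phase stands at 30.3 kcal/mol below the complex of the two partners; C9-C3 is 1.54 Å long (bond order 0.98), O8-C2 is 1.64 Å long (0.80).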